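In `CN(C)[C:4]([O:9][CH2:6][C:1](c1ccccn1)=[CH2:3])=[S:7]>>CN(C)[C:4](=[O:9])[S:7][CH2:3][C:1](c1ccccn1)=[CH2:6]`, the carbon C4 carries a dimethylamino group through its nitrogen, a double bond to the sulfur S7 and a single bond to the oxygen O9. O9 is also joined to the methylene carbon C6, and C6 is joined to C1. C1 is the middle carbon of the allyl chain: it bears a pyridine ring and a double bond to the terminal methylene carbon C3. The pyridine ring is joined to C1 through the ring carbon next to its nitrogen. The starting molecule is a thionocarbamate, with the allyl chain on its oxygen and the thiocarbonyl sulfur S7 free of any other substituent.

The thiocarbamate group moves from one end of the allyl chain's reach to the other: the new bond S7-C3 forms and O9-C6 breaks in the same step. At the saddle point, S7, C4, O9, C6, C1 and C3 make up a chair-shaped ring of six atoms. C4-O9 rises to a double bond and S7-C4 drops to a single bond. C6-C1 rises to a double bond and C1-C3 drops to a single bond. In the product, C4 is a carbonyl carbon bonded to sulfur, C3 is a methylene carbon bearing S7, and C6 is the new terminal methylene carbon.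

Of this reaction's class 34 reactions are computed by us and summarised on a card (the numbers of one class's reactions, counted together); each is, as drawn, a [3,3] rearrangement of an O-allylic thiono compound to the S-allylic thiolo compound, drawn as one step; all of them start from an O-allylic S-methyl xanthate, N,N-dimethylthionocarbamate, O-methyl thionocarbonate or thionoacetate whose allyl part bears one group, an aromatic ring, on the middle carbon, an O-allyl S-aryl xanthate, or an O-allyl thionoester with an aromatic ring on the thiocarbonyl carbon; where a reaction has more than one path, the card counts the one that passes through a chair-shaped saddle point. Measured from the minimum at the reactant end of the path, every barrier here is an electronic energy at ωB97M-V/def2-TZVP//B3LYP-D3(BJ)/def2-SVP in the gas phase. The barriers on the card centre on a median of 24.4 kcal/mol and, for eight of ten, stay between 20.8 kcal/mol and 32.6 kcal/mol. Estimating each member by the median of all the others gives a mean absolute error of 3.7 kcal/mol, and 47% of the members come out within two kcal/mol. Estimated from the other members alone, this reaction's barrier is 24.0 kcal/mol. This reaction's own calculation finds a barrier of 31.6 kcal/mol. Held against the range that eight in ten of the card's barriers fill, this barrier lies inside it. 7.6 kcal/mol too low: so the estimate came out, a miss larger than the card's mean error of 3.7 kcal/mol. At the saddle point, for S7-C3 the card's middle eight tenths run from 2.55 Å to 2.68 Å, the card's estimate is 2.59 Å, the calculated length 2.49 Å; for O9-C6 the card's middle eight tenths run from 1.88 Å to 1.92 Å, the card's estimate is 1.91 Å, the calculated length 1.85 Å.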